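Let us put the step on the board: `C/[N:1]=[N+:8](\C)[N-:4]C(=O)C(F)(F)F.CO[C:3](C)=[CH2:9]>>CO[C@@:3]1(C)[N:1](C)[N:8](C)[N:4](C(=O)C(F)(F)F)[CH2:9]1`. We read the groups off the drawing, atom by atom. N1 carries a methyl group and is joined by a double bond to N8. N8 carries a methyl group of its own and the formal positive charge. N4 is bonded to N8, holds the formal negative charge and carries the trifluoroacetyl group. On the alkene, C3 bears a methoxy group and a methyl group, and C9 is the methylene end.

The step drawn here, read from left to right, is a 1,3-dipolar cycloaddition of an azimine to an alkene.

Two bonds form, N1-C3 and N4-C9. The methyl-bearing N1 meets C3, the carbon with the methoxy group, and N4, with its trifluoroacetyl group, meets the methylene end C9. N1-N8 drops to a single bond, and C3-C9 drops to a single bond. N8 stands between N1 and N4 and forms no new bond. The product as drawn holds a five-membered ring of three nitrogens and two carbons, with no formal charge left on it.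

Before we walk along the path we fix our terms: barriers are counted from the complex of the two partners; unless something else is named they are given in electronic energy, in the gas phase, at B3LYP-D3(BJ)/def2-SVP. Bond orders are Wiberg bond orders in the IAO basis.

We look at N1 facing C3 and at N4 facing C9. In the calculation, at 25% of the stretch of the path in which the bonds change the electronic energy at B3LYP-D3(BJ)/def2-SVP in the gas phase is 13.5 kcal/mol above the complex of the two partners, with N1-C3 at 2.46 Å (bond order 0.12), N4-C9 at 2.37 Å (0.13).

Where does the transition state lie? The transition state lies at 52% of the stretch of the path in which the bonds change. Judged by how far the bond changes have come, the transition state is early. The shape of the transition state is endo. Endo and exo go by the alkene's methyl group here, and not by its ether group. For the climb to this saddle point we have a barrier of 18.8 kcal/mol in electronic energy above the complex of the two partners at B3LYP-D3(BJ)/def2-SVP in the gas phase. Right beside it we set a barrier of 25.4 kcal/mol in electronic energy above the complex of the two partners at ωB97M-V/def2-TZVP//B3LYP-D3(BJ)/def2-SVP in the gas phase.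

Do N1-C3 and N4-C9 change together or one after the other? Along the path N4-C9 and N1-C3 change together. N1-C3 is half changed at 61% of the stretch of the path in which the bonds change, and N4-C9 is half changed at 60% of that stretch. Along the path the bonds change in one stage.

Beyond the saddle point we look again at N1 facing C3 and at N4 facing C9. On the computed path, at 76% of the stretch of the path in which the bonds change the electronic energy at B3LYP-D3(BJ)/def2-SVP in the gas phase is 8.4 kcal/mol above the complex of the two partners, with N1-C3 at 1.84 Å (bond order 0.69), N4-C9 at 1.81 Å (0.73).

The point at 76% of that stretch is not the path's end: its energy stands 34.2 kcal/mol above the minimum at the product end of the path. The step carries a -25.8 kcal/mol reaction energy in electronic energy between the minima at the two ends of the path at B3LYP-D3(BJ)/def2-SVP in the gas phase.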